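`C[C:4]1(C)[C:7](=O)[O:3][C@H:9]1C(F)(F)F>>C[C:4](C)=[CH:9]C(F)(F)F.O=[C:7]=[O:3]`

`C[C:4]1(C)[C:7](=O)[O:3][C@@H:9]1c1ccoc1>>C[C:4](C)=[CH:9]c1ccoc1.O=[C:7]=[O:3]`

One class holds both reactions shown: taken from left to right as drawn, either one is a loss of carbon dioxide from a beta-lactone ([2+2] cycloreversion to an alkene).

The trifluoromethyl member and the 3-furyl member share one ring, a four-membered lactone. Its atoms run C4, C7, O3, C9, with two methyl groups on C4, a carbonyl oxygen on C7 and one hydrogen on C9. Each reaction has this ring compound as the one molecule on the left-hand side. Each has two molecules on the right-hand side: carbon dioxide, built from C7, O3 and the carbonyl oxygen, and an alkene holding C4 and C9. In both reactions, C4-C7 breaks and C9-O3 breaks, and the ring is gone. C4-C9 rises to a double bond, the new alkene bond of the right-hand side. O3-C7 rises to a double bond in the carbon dioxide.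

One group is changed from one member to the other. The trifluoromethyl member has a trifluoromethyl group on C9, and the 3-furyl member has a 3-furyl ring there, joined through one of its ring carbons. On both sides of each reaction, this group sits directly on C9, an atom whose bonds change. On the left-hand side, C9 also carries O3 and C4; on the right-hand side, the group stands at one end of the alkene double bond.

For both members the reaction energy is taken between the separate, relaxed molecules of the two sides, right-hand side less left-hand side; the same structures, those optimised in the gas phase, are used in both media; reaction energies are ranked with their signs, the more negative being the lower, and not ranked at 1.0 kcal/mol or less apart; only the medium changes; the reaction energies stay electronic and at B3LYP-D3(BJ)/def2-SVP.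

For the reaction energy in the gas phase the calculation returns -12.2 kcal/mol for the trifluoromethyl member and -11.6 kcal/mol for the 3-furyl member; with a difference of 0.6 kcal/mol no lower member is named.

The reaction energies in a conductor-like polarizable continuum model of acetonitrile are -10.6 kcal/mol (the trifluoromethyl member) and -9.3 kcal/mol (the 3-furyl member), so that the trifluoromethyl member lies 1.3 kcal/mol lower.

Subtracting the trifluoromethyl member's reaction energy from the 3-furyl member's gives the energy of a formal exchange: the 3-furyl member's reaction forwards, the trifluoromethyl member's backwards.

The step from the gas phase to the conductor-like model of acetonitrile changes the reaction energy of the trifluoromethyl member by +1.6 kcal/mol and that of the 3-furyl member by +2.3 kcal/mol: the difference goes from +0.6 kcal/mol to +1.3 kcal/mol, a change of 0.7 kcal/mol.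

For 196 counted pairs from 106 reactions of the class, signs aside, the median is 2.7 kcal/mol for a reaction energy's shift and 0.6 kcal/mol for a difference's change, and 1.0 kcal/mol bounds the change in eight pairs out of ten; 140 pairs can be ranked in the gas phase, and in the conductor-like model of acetonitrile the ranking is unchanged in 120, reversed in none and lost, as too close, in 20; this pair is one of the pairs counted for the class.

Looking ahead to the next pair of this class, the difference in the gas phase is kept as the estimate in the conductor-like model of acetonitrile, with 1.0 kcal/mol either way covering eight cases out of ten; the lower member stays the lower in 120 of 140 pairs that can be ranked; single reaction energies are shifted at least twice as much, 2.7 kcal/mol against 0.6 kcal/mol in the median; the counts compare one setting with the other and give no verdict on the continuum model.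

The rule, applied to this pair, misses by 0.7 kcal/mol, within the 1.0 kcal/mol allowed; in the gas phase no lower member can be named, while in the conductor-like model of acetonitrile the trifluoromethyl member lies lower.

How often such an estimate holds was counted on some computed cases of the class; for further cases it may hold less often.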